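The bonds to make in `[F:7][C:1][F:8].Fc1ccccc1[C:5]#[C:6]C(F)(F)F>>Fc1ccccc1[C:5]1=[C:6](C(F)(F)F)[C@:1]1([F:7])[F:8]` are C1-C5 and C1-C6, and no bond is drawn as breaking. As drawn, from left to right, this step is an addition of a singlet carbene to an alkyne (a cyclopropene forms). On the left stand two separate molecules. The small one is difluorocarbene, `[F:7][C:1][F:8]`: a neutral carbon, C1, with two bonds, to F7 and F8, and no hydrogen. The other is an internal alkyne, `Fc1ccccc1[C:5]#[C:6]C(F)(F)F`, with its triple bond between C5 and C6. C5 bears a benzene ring, and that ring has a fluorine on the carbon next to the point of attachment, which makes it an ortho-fluorophenyl group. C6 bears a trifluoromethyl group. The two alkyne carbons bear different groups, and neither bears a hydrogen. On the right stands one molecule, `Fc1ccccc1[C:5]1=[C:6](C(F)(F)F)[C:1]1([F:7])[F:8]`, and it holds a three-membered ring. Its ring atoms are C1, C5 and C6. C1 has four bonds on this side: the new C1-C5 and C1-C6, and one each to F7 and F8. C5-C6 is a double bond on this side, against the triple bond on the left. C5 has three partners here, namely C1, C6 and the aryl group. C6 has C1, C5 and the trifluoromethyl group. Every atom of the carbene and of the alkyne ends up in this one product, and the drawing shows no by-product.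

Electronic energies in the gas phase are used throughout; each reaction energy is taken between the separate, relaxed molecules of the two sides; the geometries come from B3LYP-D3(BJ)/def2-SVP and stay the same at both levels. From B3LYP-D3(BJ)/def2-SVP to B3LYP-D3(BJ)/def2-TZVP this step's reaction energy goes from -58.8 kcal/mol to -50.6 kcal/mol; the shift is +8.2 kcal/mol. In this class, with 239 steps counted, the shift has its median at +8.1 kcal/mol; +6.8 kcal/mol to +9.2 kcal/mol holds eight of ten; this step is among those counted and lies inside that span. As to a further step of the class, the reaction energy at B3LYP-D3(BJ)/def2-TZVP is estimated as the one at B3LYP-D3(BJ)/def2-SVP plus 8.1 kcal/mol; the margin is 1.3 kcal/mol (how far the span above reaches from its median); the margin is on the shift between the two levels alone, not on how accurate either level is. Worked on this step, -58.8 kcal/mol plus 8.1 kcal/mol makes -50.7 kcal/mol, where B3LYP-D3(BJ)/def2-TZVP gives -50.6 kcal/mol, a gap of 0.1 kcal/mol, inside the margin.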